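`CCC/[CH:1]=[N+:3]1/CCC(=O)[N-:2]1.C[N:9]=[CH2:5]`

On C1 of `CCC/[CH:1]=[N+:3]1/CCC(=O)[N-:2]1` sit a propyl group and one hydrogen, and C1 is double-bonded to N3, which carries the formal positive charge. N3 is bonded directly to N2, which carries the formal negative charge and stands next to a carbonyl group. In this molecule a five-membered ring holds two methylene groups, a carbonyl carbon and two nitrogen atoms. The second molecule, `[CH2:5]=[N:9]C`, has a methyl group on N9, and its other end, C5, is a methylene end.

What do these two molecules make of each other? The step as drawn is `CCC/[CH:1]=[N+:3]1/CCC(=O)[N-:2]1.C[N:9]=[CH2:5]>>CCC[C@@H:1]1[N:3]2CCC(=O)[N:2]2[CH2:5][N:9]1C`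

The step drawn here, read from left to right, is a 1,3-dipolar cycloaddition of an azomethine imine to an imine.

Which bonds have to change? Two new bonds form, C1-N9 and N2-C5. In the drawing, C1-N3 drops to a single bond, and N9-C5 drops to a single bond as well.

Where does the geometry of this step come from? The saddle point and the minima on both sides were optimised at B3LYP-D3(BJ)/def2-SVP in the gas phase, and the transition state has the exo shape. Every other level named below is a single point on those optimised structures.

That leaves open questions. How high is the barrier at each level? What is the reaction energy at each level? And how far does each single point stand from the geometry's own level?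

The barriers come first. Energies are given in electronic energy at B3LYP-D3(BJ)/def2-SVP in the gas phase and a barrier is counted from the separated molecules, unless something else is named. In the calculation, the geometry's own level gives an 11.9 kcal/mol barrier at B3LYP-D3(BJ)/def2-SVP in the gas phase, in electronic energy, above the separated molecules. The first single point yields a 21.1 kcal/mol barrier at B3LYP/6-31G(d)//B3LYP-D3(BJ)/def2-SVP in the gas phase, in electronic energy, above the separated molecules. The second single point, with a different basis set, yields a 20.7 kcal/mol barrier at B3LYP/def2-SVP//B3LYP-D3(BJ)/def2-SVP in the gas phase, in electronic energy, above the separated molecules. The third single point, with a different functional and basis set again, yields a 15.0 kcal/mol barrier at ωB97M-V/def2-TZVP//B3LYP-D3(BJ)/def2-SVP in the gas phase, in electronic energy, above the separated molecules.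

Now the two ends of the step, product against reactants. For the geometry's own level, the calculation finds a -31.0 kcal/mol reaction energy at B3LYP-D3(BJ)/def2-SVP in the gas phase, in electronic energy, between the separate, relaxed molecules of the two sides. The first single point yields a -20.5 kcal/mol reaction energy at B3LYP/6-31G(d)//B3LYP-D3(BJ)/def2-SVP in the gas phase, in electronic energy, between the separate, relaxed molecules of the two sides. The second brings a -22.5 kcal/mol reaction energy at B3LYP/def2-SVP//B3LYP-D3(BJ)/def2-SVP in the gas phase, in electronic energy, between the separate, relaxed molecules of the two sides. The third brings a -33.4 kcal/mol reaction energy at ωB97M-V/def2-TZVP//B3LYP-D3(BJ)/def2-SVP in the gas phase, in electronic energy, between the separate, relaxed molecules of the two sides.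

How far, then, does each barrier stand from that of the geometry's own level? The first single point is the place to begin. Set against B3LYP-D3(BJ)/def2-SVP, B3LYP/6-31G(d)//B3LYP-D3(BJ)/def2-SVP raises the barrier, counted from the separated molecules, by 9.2 kcal/mol; both barriers are in electronic energy in the gas phase.

The dispersion term of the geometry's own level has a figure of its own, and it comes next. At B3LYP-D3(BJ)/def2-SVP, in electronic energy, the D3(BJ) dispersion term lowers the barrier, counted from the separated molecules, by 8.8 kcal/mol.

The third single point remains to be set beside the geometry's own level. Set against B3LYP-D3(BJ)/def2-SVP, ωB97M-V/def2-TZVP//B3LYP-D3(BJ)/def2-SVP raises the barrier, counted from the separated molecules, by 3.1 kcal/mol; both barriers are in electronic energy in the gas phase.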